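The forecaster could see the structures, the bonds that change, the level and the medium; it could see no number of the calculation. The step it could read is `C[C:3]1(C)[CH:2]=[CH:9][CH:6]=[C:4](C2CCC2)[S:1]1>>C[C:3](C)=[CH:2]/[CH:9]=[CH:6]\[C:4](C1CCC1)=[S:1]`.

The drawn ring runs from S1 through C4, C6, C9 and C2 to C3 and closes back on S1. C3 carries two methyl groups, and C4 carries a cyclobutyl ring. In the reactant C2-C9 and C6-C4 are drawn double. In the product C3-C2, C9-C6 and S1-C4 are drawn double, and S1-C3 is the bond that breaks. The step drawn here, read from left to right, is a six-electron ring opening of a 2H-thiopyran, in which the bond from sulfur to the saturated ring carbon breaks, to an open-chain thiocarbonyl compound with a cis middle double bond.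

How high should the barrier be, and where should the transition state stand? The forecaster reasoned that a concerted pericyclic step should need no very high barrier. It argued that the new thiocarbonyl group would carry a weak pi bond compared with the carbon-sulfur single bond it would replace. The open form should therefore lie above the ring, and that should push the transition state toward the product side. The forecaster expected the two methyl groups on C3 to stabilise the new double bond and take something off the barrier. The forecaster concluded that the transition state would be late.

How long should S1-C3 be at that point? The forecaster reasoned from a carbon-sulfur single bond at rest and expected a clear stretch at the transition state. Appreciable but incomplete double-bond character should by then stand at C3-C2 and S1-C4.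

Now the calculation. The saddle point of this step has a single imaginary frequency of 262i cm-1. S1-C3 runs from an S1-C3 distance of 1.86 Å at the reactant end of the path to an S1-C3 distance of 2.63 Å at the transition state. The forecast of 2.35 Å for S1-C3 came out 0.28 Å too short.

What do the bonds carry at the saddle point? For this question, the charges are IAO charges and the bond orders are of Wiberg's kind, in the IAO basis, at B3LYP-D3(BJ)/def2-SVP. The optimised structure has a bond order of 0.28 for S1-C3 at the transition state, and S1-C3 has made 73% of its change in bond order. Three other bonds show a bond order of 1.49 for S1-C4, a bond order of 1.45 for C3-C2 and a bond order of 1.44 for C9-C6. Two others show a bond order of 1.37 for C2-C9 and a bond order of 1.35 for C6-C4. On the position of the saddle point along the path: the blind forecast that the transition state would be late holds: the transition state is late.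

What do the two ends of the breaking bond carry? The calculation assigns a charge of 0.12 e on S1 at the reactant end of the path and a charge of -0.01 e on C3. Beside these stand a charge of -0.12 e on S1 at the transition state and a charge of 0.13 e on C3.

That leaves the energy. Here the level is ωB97M-V/def2-TZVP//B3LYP-D3(BJ)/def2-SVP in the gas phase, energies are told in electronic energy and a barrier is measured from the reactant at its lowest located minimum, save where something else is named. What separates the ring from the open chain? The calculation has an 18.9 kcal/mol reaction energy at ωB97M-V/def2-TZVP//B3LYP-D3(BJ)/def2-SVP in the gas phase, in electronic energy, between the reactant and the product, each at its lowest located minimum.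

Does the medium move the barrier? The barrier, counted from the reactant at its lowest located minimum, moves by 0.4 kcal/mol on the way from the gas phase into the SMD (solvation model based on density) continuum model of acetonitrile, at B3LYP-D3(BJ)/def2-SVP, in electronic energy: the two values count as about the same. The barrier, counted from the reactant at its lowest located minimum, moves by 0.3 kcal/mol on the way from the gas phase into the SMD (solvation model based on density) continuum model of toluene, at B3LYP-D3(BJ)/def2-SVP, in electronic energy: the two values count as about the same.

How high is the barrier itself? One set of structures, the saddle point and the minima on both sides as optimised at B3LYP-D3(BJ)/def2-SVP, gives a barrier in electronic energy above the reactant at its lowest located minimum in the gas phase of 23.5 kcal/mol at B3LYP-D3(BJ)/def2-SVP, 24.0 kcal/mol at B3LYP-D3(BJ)/def2-TZVP, 28.6 kcal/mol at PBE0-D3(BJ)/def2-TZVP, 29.2 kcal/mol at ωB97X-D/6-311+G(d,p) and 31.7 kcal/mol at ωB97M-V/def2-TZVP. The blind forecast of 27.0 kcal/mol for the barrier in electronic energy above the reactant at its lowest located minimum at ωB97M-V/def2-TZVP//B3LYP-D3(BJ)/def2-SVP in the gas phase came out 4.7 kcal/mol too low.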